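One bond has to be made and one broken, and the labels in the drawing name them: `C[C@:2]1([CH:6]=O)[CH:4]=[CH:1][CH:3]=[C:9]1Oc1ccccc1>>C[C:2]1=[C:9](Oc2ccccc2)[CH:3]=[CH:1][C@@H:4]1[CH:6]=O`. As drawn, from left to right, this step is a [1,5]-sigmatropic shift of an acyl group around a cyclopentadiene ring. C6-C4 forms and C6-C2 breaks. C6 is the carbon of the formyl group, with one hydrogen and a double bond to oxygen, and it keeps both on each side of the arrow; what changes is its partner in the ring.

The reactant is a cyclopentadiene with five ring carbons: C2, C4, C1, C3 and C9. C2 is the one saturated ring carbon. It carries a methyl group and the formyl group and is joined in the ring to C4 and C9, which gives it four carbon neighbours and no hydrogen. The two ring double bonds are C4-C1 and C3-C9, with the single bond C1-C3 between them. C4, C1 and C3 each carry one hydrogen. C9 carries none; it bears a phenoxy group through oxygen. The formyl group ends up on C4, the ring neighbour of C2 that bears a hydrogen, and C9, the neighbour with the phenoxy group, takes up no new group.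

C2-C9 rises to a double bond and C1-C3 rises to a double bond, while C4-C1 drops to a single bond and C3-C9 drops to a single bond. In the product, C4 is the saturated ring carbon, bearing its hydrogen and the formyl group. The drawings mark a stereocentre at C2 in the reactant and at C4 in the product.

Both barriers are electronic energies in the gas phase, counted from the reactant at its lowest located minimum, on geometries from B3LYP-D3(BJ)/def2-SVP. Between B3LYP-D3(BJ)/def2-SVP and B3LYP-D3(BJ)/def2-TZVP this step's barrier moves by 0.0 kcal/mol: from 14.7 kcal/mol to 14.7 kcal/mol. For that change the class's median is +0.3 kcal/mol over 136 steps computed alike; eight of ten lie between -0.4 kcal/mol and +0.8 kcal/mol; this step lies inside that span. A small median move, +0.3 kcal/mol: what counts on a next step of this class computed alike is the allowance, 0.7 kcal/mol around the barrier at B3LYP-D3(BJ)/def2-SVP with the median added: it held in eight of ten or more of these steps. For this step too the sum came within the allowance: 15.0 kcal/mol, 0.3 kcal/mol from its barrier at B3LYP-D3(BJ)/def2-TZVP; with nothing added the two barriers lie 0.0 kcal/mol apart; this step is itself among the 136 steps counted.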